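Question: how does the open chain `N[C:1](=O)[NH:5]N[C:2](N)=[O:6]` rearrange into `NC(=O)OC1(N)NN1`, where along the path does the transition state lie, and what does the climb cost?

Start with the structures as drawn. The reactant is a chain with two nitrogen atoms joined at its middle, and each of them carries a carbonyl carbon that also bears an amino group. N5 is one of the two central nitrogens; it carries a hydrogen and is bonded to the carbonyl carbon C1. The other central nitrogen is bonded to C2, whose carbonyl oxygen is O6. With labels the reaction is `N[C:1](=O)[NH:5]N[C:2](N)=[O:6]>>N[C:1](=O)[O:6][C:2]1(N)N[NH:5]1`. In the product C2 sits in a ring of three atoms with both central nitrogens, and it keeps its amino group. O6 now links C2 to C1, and C1 keeps its own carbonyl oxygen and its amino group. The list of changes can be written down from this. N5-C2 forms and closes the small ring. C1-O6 forms. N5-C1 breaks. C2-O6 drops to a single bond. At the saddle point the reacting atoms form a ring of four atoms, namely N5, C1, O6 and C2.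

What would one expect from the structures alone? The forecaster reasoned that O6 was the best nucleophile and C1 the best acceptor, so that the carbon-oxygen bond would form first. It reasoned that this addition would weaken N5-C1, which would then break. N5 was expected to close onto C2 only once C2 had lost its carbonyl character, so N5-C1 should change before N5-C2. The forecaster judged the product badly disfavoured and expected a late transition state for that reason. The forecaster thought that cutting a conjugated amide bond, building a small ring and aligning orbitals poorly across a short chain would make the barrier very large. With oxygen addition expected to precede the nitrogen shift, the path should show two stages.

Now follow the path. On conventions, barriers are counted from the minimum at the reactant end of the path; unless something else is named they are given in electronic energy, in the gas phase, at B3LYP-D3(BJ)/def2-SVP. For the bonds, the bond orders are of Wiberg's kind, in the IAO basis and the charges are IAO charges.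

The place to look on the way up is the gap between N5 and C2, set beside the gap between C1 and O6 and the amide bond N5-C1: 27% into the stretch of the path in which the bonds change, the electronic energy at B3LYP-D3(BJ)/def2-SVP in the gas phase stands at 65.6 kcal/mol above the minimum at the reactant end of the path; N5-C2 is 1.79 Å long (bond order 0.25), C1-O6 is 2.17 Å long (0.07), N5-C1 is 1.51 Å long (0.87).

Next comes the top of the path. As to its position, the transition state comes at 59% of the stretch of the path in which the bonds change. There N5-C2 is further along than C1-O6 at the transition state, and at the transition state, N5-C1 is less advanced than N5-C2. The calculation finds a barrier in electronic energy above the minimum at the reactant end of the path at B3LYP-D3(BJ)/def2-SVP in the gas phase that comes to 92.5 kcal/mol. On the same geometries the second method yields a barrier in electronic energy above the minimum at the reactant end of the path at ωB97M-V/def2-TZVP//B3LYP-D3(BJ)/def2-SVP in the gas phase that comes to 87.7 kcal/mol.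

Beyond the top the same three distances are the ones to read, now on the product side: 76% into the stretch of the path in which the bonds change, the electronic energy at B3LYP-D3(BJ)/def2-SVP in the gas phase stands at 84.9 kcal/mol above the minimum at the reactant end of the path; N5-C2 is 1.45 Å long (bond order 0.88), C1-O6 is 1.63 Å long (0.66), N5-C1 is 2.02 Å long (0.21). The forecast that the carbon-oxygen bond would form first does not hold: N5-C2 runs ahead of C1-O6.

It remains to settle the four questions raised at the start. On the height of the climb, the blind forecast of 62.0 kcal/mol for the barrier in electronic energy above the minimum at the reactant end of the path at B3LYP-D3(BJ)/def2-SVP in the gas phase was 30.5 kcal/mol too low. The blind forecast that the transition state would be late holds: judged by how far the bond changes have come, the transition state is late. The sequence of N5-C1 and N5-C2: the forecast that N5-C1 would change before N5-C2 along the path is one that the numbers lean against: they put N5-C2 ahead, though not by enough on every measure for a firm call. Concerning the form of the path, the forecast that the path would run in two stages does not hold: the path has a single stage.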